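`C=C/[CH:8]=[N+:7](/C)[O-:9].N#CC[CH:3]=[CH2:4]`

For the bonds to be made and broken, the labelled atoms to read are C8, N7 and O9 in one molecule and C3 and C4 in the other: `C=C/[CH:8]=[N+:7](/C)[O-:9].N#CC[CH:3]=[CH2:4]>>C=C[C@H:8]1[N:7](C)[O:9][CH2:4][C@@H:3]1CC#N`. The step drawn here, read from left to right, is a 1,3-dipolar cycloaddition of a nitrone to an alkene. The left side holds two molecules. In the nitrone, C8 carries one hydrogen and a vinyl group and is doubly bonded to N7; N7 also carries a methyl group and O9, with a formal positive charge on N7 and a formal negative charge on O9. The alkene partner is a nitrile: its C3 carries one hydrogen and a cyanomethyl group and is doubly bonded to C4, a methylene end. The right side holds one neutral molecule, built on a five-membered ring of C8, N7, O9, C4 and C3. Two bonds are new in it: C8-C3 joins the nitrone carbon to the alkene carbon that bears the cyanomethyl group, and O9-C4 joins the nitrone oxygen to the methylene end. None of the drawn links is broken outright: C8-N7 drops to a single bond, and C3-C4 drops to a single bond. C8 and C3 are stereocentres in the product, which is drawn with one defined configuration at each. A reaction energy is the difference between the separate, relaxed molecules of the two sides; all energies are electronic energies in the gas phase; one set of geometries, optimised at B3LYP-D3(BJ)/def2-SVP, serves both levels. This step's reaction energy reads -24.5 kcal/mol at B3LYP-D3(BJ)/def2-SVP and -18.5 kcal/mol at B3LYP-D3(BJ)/def2-TZVP: the reaction energy shifts by +6.0 kcal/mol. Among the 482 steps counted for this class, the same change of level shifts the reaction energy by +7.3 kcal/mol in the median, by +6.2 kcal/mol to +8.4 kcal/mol in eight of ten; this step is among those counted and lies under that span. On a further step of the class, its reaction energy at B3LYP-D3(BJ)/def2-SVP plus 7.3 kcal/mol stands for the one at B3LYP-D3(BJ)/def2-TZVP, with a margin of 1.1 kcal/mol, that span's farthest reach from its median; the margin is on the shift between the two levels alone, not on how accurate either level is. For this step the rule yields -24.5 kcal/mol plus 7.3 kcal/mol, that is -17.2 kcal/mol; the value computed at B3LYP-D3(BJ)/def2-TZVP is -18.5 kcal/mol; the difference, 1.3 kcal/mol, is outside the margin. This step's reaction energy is better taken from ωB97M-V/def2-TZVP, which on the same geometries gives -30.9 kcal/mol.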